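`C/[N+:6]([CH2-:5])=[CH:7]\C#N.C[C:4]#[C:8]C=O`

The bonds to be made, C7-C8 and C5-C4, stand in the reaction as drawn: `C/[N+:6]([CH2-:5])=[CH:7]\C#N.C[C:4]#[C:8]C=O>>C[N:6]1[CH2:5][C:4](C)=[C:8](C=O)[C@@H:7]1C#N`. As drawn, from left to right, this step is a 1,3-dipolar cycloaddition of an azomethine ylide to an alkyne.

Take the ylide, `C/[N+:6]([CH2-:5])=[CH:7]\C#N`, atom by atom. N6 carries the formal positive charge and has three neighbours: a methyl group, the methylene end C5, and C7, joined to it by a double bond. C5 carries the formal negative charge and two hydrogens. C7 bears one hydrogen and the cyano group. The three atoms C5, N6 and C7 make up the unit that enters the ring, and its two carbon ends are the atoms that take new bonds.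

The alkyne, `C[C:4]#[C:8]C=O`, has C4 and C8 joined by a triple bond, with no hydrogen on either atom. C4 bears a methyl group and C8 bears the aldehyde group. Both partners are unsymmetrical, and the drawing pairs their ends in one particular way: the methylene end C5 meets the methyl-bearing C4, and the cyano-bearing C7 meets the aldehyde-bearing C8. The C8-C4 triple bond drops to a double bond in the same step, and the N6-C7 double bond drops to a single bond. The cyano group and the aldehyde group stay as drawn on both sides.

The product, `C[N:6]1[CH2:5][C:4](C)=[C:8](C=O)[C@@H:7]1C#N`, has a new five-membered ring of N6, C5, C4, C8 and C7, with a double bond between C4 and C8. Its nitrogen is neutral and still bears the methyl group, and C7 is now a stereocentre, drawn with one configuration.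

Gas phase, electronic energies, barriers from the complex of the two partners; the geometries come from B3LYP-D3(BJ)/def2-SVP. A complex of the two molecules lies 6.8 kcal/mol below them at B3LYP-D3(BJ)/def2-SVP, and the saddle point 3.5 kcal/mol below them: counted from the separated molecules the barrier would be negative, so the barriers here count from the complex. The depth of the complex is no sharp number here: in a double-zeta basis close partners borrow each other's basis functions, and that lowers both the complex and the transition state by a few kcal/mol against the separated molecules. From B3LYP-D3(BJ)/def2-SVP to ωB97M-V/def2-TZVP this step's barrier goes from 3.3 kcal/mol to 5.2 kcal/mol: by +1.9 kcal/mol. The 137 steps of its class computed alike show +1.1 kcal/mol in the median for that change, eight of ten between 0.0 kcal/mol and +1.7 kcal/mol: this step lies over the upper end of that span. In eight of ten or more of these steps the class's median, added to the barrier at B3LYP-D3(BJ)/def2-SVP, gave the barrier at ωB97M-V/def2-TZVP to within 1.1 kcal/mol: on a next step of the class computed alike allow for that much. For this step the sum is 4.4 kcal/mol and the barrier at ωB97M-V/def2-TZVP 5.2 kcal/mol: 0.8 kcal/mol apart, within the allowance; the allowance is the longer of the span's two sides, so a step beyond the span's nearer end can still lie within the allowance; without the median added the miss is 1.9 kcal/mol; this step is one of the 137 steps counted.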